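Which bonds have to be made and which have to give way here? Read them off the reaction as drawn: `O=[N+]([O-])[C:6](/[CH:2]=[CH:5]/CCC[CH:7]=[CH2:8])=[CH2:3]>>O=[N+]([O-])[C:6]1=[CH:2][C@H:5]2CCC[C@H:7]2[CH2:8][CH2:3]1`.

Two bonds form, C5-C7 and C3-C8. C5-C2, C6-C3 and C7-C8 each drop to a single bond, and C2-C6 rises to a double bond. The nitro group stays on C6 from start to finish. And what do the new bonds build? Three methylene groups link C5 and C7, so C5-C7 closes a five-membered ring. C3-C8 closes a six-membered ring holding C2, C3, C5, C6, C7 and C8. As drawn, from left to right, this step is an intramolecular Diels-Alder reaction.

The saddle point and the minima on both sides were optimised at B3LYP-D3(BJ)/def2-SVP, and at that saddle point the ring fusion is cis. Every other level you meet today is a single point on those geometries. So what is open? How high is the barrier at each level, and how far does each value stand from the level of the optimisation?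

Here the level is B3LYP-D3(BJ)/def2-SVP in the gas phase, energies are told in electronic energy and a barrier is measured from the reactant at its lowest located minimum, save where something else is named. Start from the level of the optimisation, which gives a barrier of 15.3 kcal/mol at B3LYP-D3(BJ)/def2-SVP in the gas phase, in electronic energy, above the reactant at its lowest located minimum. Now change the basis set alone. One such single point gives a barrier of 14.6 kcal/mol at B3LYP-D3(BJ)/6-31G(d)//B3LYP-D3(BJ)/def2-SVP in the gas phase, in electronic energy, above the reactant at its lowest located minimum. The other gives a barrier of 17.3 kcal/mol at B3LYP-D3(BJ)/def2-TZVP//B3LYP-D3(BJ)/def2-SVP in the gas phase, in electronic energy, above the reactant at its lowest located minimum. Three further levels differ in both parts of the name. The first of them gives a barrier of 14.2 kcal/mol at PBE0-D3(BJ)/def2-TZVP//B3LYP-D3(BJ)/def2-SVP in the gas phase, in electronic energy, above the reactant at its lowest located minimum. The second gives a barrier of 19.2 kcal/mol at M06-2X/6-311+G(d,p)//B3LYP-D3(BJ)/def2-SVP in the gas phase, in electronic energy, above the reactant at its lowest located minimum. The third gives a barrier of 20.8 kcal/mol at ωB97M-V/def2-TZVP//B3LYP-D3(BJ)/def2-SVP in the gas phase, in electronic energy, above the reactant at its lowest located minimum.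

What about the energy of the whole step? The level of the optimisation gives a reaction energy of -40.4 kcal/mol at B3LYP-D3(BJ)/def2-SVP in the gas phase, in electronic energy, between the reactant and the product, each at its lowest located minimum. The two basis-set variants give a reaction energy of -41.0 kcal/mol at B3LYP-D3(BJ)/6-31G(d)//B3LYP-D3(BJ)/def2-SVP in the gas phase, in electronic energy, between the reactant and the product, each at its lowest located minimum, and a reaction energy of -34.8 kcal/mol at B3LYP-D3(BJ)/def2-TZVP//B3LYP-D3(BJ)/def2-SVP in the gas phase, in electronic energy, between the reactant and the product, each at its lowest located minimum. For the remaining levels, in the same order, you have a reaction energy of -46.8 kcal/mol at PBE0-D3(BJ)/def2-TZVP//B3LYP-D3(BJ)/def2-SVP in the gas phase, in electronic energy, between the reactant and the product, each at its lowest located minimum. Next comes a reaction energy of -42.0 kcal/mol at M06-2X/6-311+G(d,p)//B3LYP-D3(BJ)/def2-SVP in the gas phase, in electronic energy, between the reactant and the product, each at its lowest located minimum. The third is a reaction energy of -43.4 kcal/mol at ωB97M-V/def2-TZVP//B3LYP-D3(BJ)/def2-SVP in the gas phase, in electronic energy, between the reactant and the product, each at its lowest located minimum.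

So how far does each barrier stand from the reference? Take the levels in the same order again. For the first basis-set variant, with B3LYP-D3(BJ)/def2-SVP as the reference, B3LYP-D3(BJ)/6-31G(d)//B3LYP-D3(BJ)/def2-SVP moves the barrier, counted from the reactant at its lowest located minimum, by no more than 0.7 kcal/mol, in electronic energy in the gas phase: the two values count as about the same. For the second, with B3LYP-D3(BJ)/def2-SVP as the reference, B3LYP-D3(BJ)/def2-TZVP//B3LYP-D3(BJ)/def2-SVP gives a barrier, counted from the reactant at its lowest located minimum, that is 2.0 kcal/mol higher, in electronic energy in the gas phase. Turning to the three remaining levels, with B3LYP-D3(BJ)/def2-SVP as the reference, PBE0-D3(BJ)/def2-TZVP//B3LYP-D3(BJ)/def2-SVP gives a barrier, counted from the reactant at its lowest located minimum, that is 1.1 kcal/mol lower, in electronic energy in the gas phase. Next, with B3LYP-D3(BJ)/def2-SVP as the reference, M06-2X/6-311+G(d,p)//B3LYP-D3(BJ)/def2-SVP gives a barrier, counted from the reactant at its lowest located minimum, that is 3.9 kcal/mol higher, in electronic energy in the gas phase. And for the third, with B3LYP-D3(BJ)/def2-SVP as the reference, ωB97M-V/def2-TZVP//B3LYP-D3(BJ)/def2-SVP gives a barrier, counted from the reactant at its lowest located minimum, that is 5.5 kcal/mol higher, in electronic energy in the gas phase.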